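Look at this step with me: `Cc1cc2c(occ(c2=O)/C=N/c2[c:3]([O:6][CH2:9][CH:1]=[CH2:11])[cH:4][cH:8][c:5](c2)C)cc1>>C1(=C[C:5](=[CH:8][C@@H:4]([CH2:11][CH:1]=[CH2:9])[C:3]1=[O:6])C)/N=C/c1coc2ccc(C)cc2c1=O`. What did the forecaster think of first, with only these structures in hand? The forecaster thought of the cost: the benzene ring of the reactant should be given up in the product, and the new carbonyl at C3 would repay that loss only in part.

Read left to right, the step is the Claisen rearrangement of an allyl aryl ether.

You can read the changes straight off the drawing. In the reactant, O6 links the allyl chain to the ring through C9, and C4 bears a hydrogen. C11-C4 forms and C9-O6 breaks. O6-C3 becomes double, C1-C9 rises to a double bond, and C11-C1 drops to a single bond. In the product, C4 bears the allyl chain and C3 is a ketone carbon.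

How high should the barrier be? The forecaster reasoned from the barrier of the parent allyl aryl ether, and it judged the imine substituent a small perturbation. The forecaster assumed only a slight shift for the extended conjugation.

And the transition state? The forecaster pictured it as loose, with an allyl fragment over a phenoxyl-like ring. The forecaster reasoned that bond breaking should run ahead of bond formation here. So the forecaster expected C11-C4 to be a little longer than C9-O6 at the transition state.

Now open the calculation. The source of both geometries and energies is OrbMol v2 (a neural network potential). The zero is the reactant-side minimum, with gas-phase electronic energy.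

How high is the climb? The computed step has a barrier that comes to 36.2 kcal/mol. The blind forecast of 36.0 kcal/mol for the barrier ended up 0.2 kcal/mol too low. For the step as a whole, the calculation reports a reaction energy of 8.1 kcal/mol from the first minimum to the last. The barrier comes from one starting conformer.

Turn next to the saddle point itself, bond by bond. The Wiberg bond orders stem from GFN2-xTB. In the ring, the saddle point shows C3-C4 with a bond order of 1.20 at the saddle, C4-C8 with a bond order of 1.26 and C8-C5 with a bond order of 1.55. Around the oxygen you meet O6-C3 with a bond order of 1.43. In the allyl chain you find C1-C9 with a bond order of 1.48 and C11-C1 with a bond order of 1.45. The bond being made and the bond being broken show C11-C4 with a bond order of 0.35 and C9-O6 with a bond order of 0.32.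

What about the carbon-oxygen bond in space? The optimised reactant has C9-O6 at 1.44 Å at the path's start, and the saddle point has C9-O6 of length 2.06 Å at the saddle. The forecast of 2.20 Å for C9-O6 proved 0.14 Å too long.

And the new carbon-carbon bond? The product has C11-C4 of length 1.56 Å at the end of the path, and the saddle point has C11-C4 measuring 2.15 Å at the saddle. The forecast of 2.30 Å for C11-C4 proved 0.15 Å too long. The potential imitates ωB97M-V in def2-TZVPD. The energy of the saddle point was lowered by three tenths of a kcal/mol, to match DFT on similar steps.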